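I start from the step as drawn: `C/[CH:1]=[N+:2](/C)[O-:4].C/[N:5]=[CH:8]/CC(F)(F)F>>C[C@@H:1]1[N:2](C)[O:4][N:5](C)[C@H:8]1CC(F)(F)F`. C1 carries a methyl group and a hydrogen. N2 carries a methyl group and a formal positive charge, and it is bonded to O4, which carries a formal negative charge. On the other partner, N5 carries a methyl group. C8 carries a hydrogen and a methylene end that leads to a trifluoromethyl group. Two bonds form: C1-C8 and O4-N5. C1-N2 drops to a single bond, and C8-N5 drops to a single bond. The product as drawn holds a five-membered ring.

As drawn, from left to right, this step is a 1,3-dipolar cycloaddition of a nitrone to an imine. This way round is computed here as a rival to the other one; whether partners of these two kinds take it in an experiment is not said here.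

I follow the exo transition state. How high is it? Does that height stay the same when I change the kind of energy? What happens when I change the level or introduce a solvent? Where does the path end?

I fix the convention now. For the numbers here, unless something else is named, an energy here is an electronic energy at ωB97M-V/def2-TZVP on geometries from B3LYP-D3(BJ)/def2-SVP in the gas phase, and a barrier is counted from the separated molecules. The calculation places the saddle point at a barrier in electronic energy above the separated molecules at ωB97M-V/def2-TZVP//B3LYP-D3(BJ)/def2-SVP in the gas phase that comes to 26.1 kcal/mol.

Now I change the kind of energy. I move to zero-point energy and reach a barrier in electronic energy with zero-point energy above the separated molecules at ωB97M-V/def2-TZVP//B3LYP-D3(BJ)/def2-SVP in the gas phase that comes to 27.8 kcal/mol. Enthalpy gives a barrier in enthalpy above the separated molecules at ωB97M-V/def2-TZVP//B3LYP-D3(BJ)/def2-SVP in the gas phase that comes to 27.0 kcal/mol.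

The free energy of activation is the difference in Gibbs free energy between the saddle point and the starting molecules in their chosen standard state. I take the harmonic form and reach a barrier in free energy (harmonic, 1 atm) above the separated molecules at ωB97M-V/def2-TZVP//B3LYP-D3(BJ)/def2-SVP in the gas phase that comes to 41.4 kcal/mol. Treating the low modes gives a barrier in free energy (low modes after Grimme, 1 atm) above the separated molecules at ωB97M-V/def2-TZVP//B3LYP-D3(BJ)/def2-SVP in the gas phase that comes to 41.9 kcal/mol.

The standard state is my next switch. The harmonic form now carries a barrier in free energy (harmonic, 1 M) above the separated molecules at ωB97M-V/def2-TZVP//B3LYP-D3(BJ)/def2-SVP in the gas phase that comes to 39.5 kcal/mol. The low-mode form carries a barrier in free energy (low modes after Grimme, 1 M) above the separated molecules at ωB97M-V/def2-TZVP//B3LYP-D3(BJ)/def2-SVP in the gas phase that comes to 40.1 kcal/mol.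

I return to electronic energy and keep the geometries. Then, on the geometries optimised at B3LYP-D3(BJ)/def2-SVP, the saddle point's and those of the minima on both sides, the barrier in electronic energy above the separated molecules in the gas phase comes to 19.3 kcal/mol at B3LYP-D3(BJ)/def2-SVP, 26.1 kcal/mol at B3LYP-D3(BJ)/def2-TZVP, 27.0 kcal/mol at ωB97X-D/def2-TZVP and 26.1 kcal/mol at ωB97M-V/def2-TZVP. I compare two of these with the geometry's own level. In electronic energy in the gas phase, the change from B3LYP-D3(BJ)/def2-SVP to B3LYP-D3(BJ)/def2-TZVP//B3LYP-D3(BJ)/def2-SVP raises the barrier, counted from the separated molecules, by 6.8 kcal/mol. In electronic energy in the gas phase, the change from B3LYP-D3(BJ)/def2-SVP to ωB97X-D/def2-TZVP//B3LYP-D3(BJ)/def2-SVP raises the barrier, counted from the separated molecules, by 7.7 kcal/mol.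

Solvent comes next, starting with acetonitrile. Going from the gas phase to a conductor-like polarizable continuum model of acetonitrile at B3LYP-D3(BJ)/def2-SVP, in electronic energy, raises the barrier, counted from the separated molecules, by 2.0 kcal/mol. Going from the gas phase to the SMD (solvation model based on density) continuum model of acetonitrile at B3LYP-D3(BJ)/def2-SVP, in electronic energy, raises the barrier, counted from the separated molecules, by 1.3 kcal/mol.

I repeat this with toluene. Going from the gas phase to a conductor-like polarizable continuum model of toluene at B3LYP-D3(BJ)/def2-SVP, in electronic energy, raises the barrier, counted from the separated molecules, by 1.2 kcal/mol. Going from the gas phase to the SMD (solvation model based on density) continuum model of toluene at B3LYP-D3(BJ)/def2-SVP, in electronic energy, raises the barrier, counted from the separated molecules, by 1.5 kcal/mol.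

Now I reach the end of the path. The step shows a 13.7 kcal/mol reaction energy in electronic energy between the minima at the two ends of the path at B3LYP-D3(BJ)/def2-SVP in the gas phase. It has a 7.9 kcal/mol reaction energy in electronic energy between the minima at the two ends of the path at ωB97M-V/def2-TZVP//B3LYP-D3(BJ)/def2-SVP in the gas phase.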